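The trimethylsiloxy member: `CO[C:2]1=[C:7](O[Si](C)(C)C)[CH2:8][C:9](=O)[O:1][CH2:6]1>>CO[C:2]([C:7](O[Si](C)(C)C)=[CH2:8])=[CH2:6].O=[C:9]=[O:1]`

The 4-pyridyl member: `CO[C:2]1=[C:7](c2ccncc2)[CH2:8][C:9](=O)[O:1][CH2:6]1>>CO[C:2]([C:7](c1ccncc1)=[CH2:8])=[CH2:6].O=[C:9]=[O:1]`

The two reactions drawn here belong to one class: read from left to right, each is a retro-hetero-Diels-Alder loss of carbon dioxide from a 3,6-dihydro-2-pyranone to a diene.

One change separates the two structures: the group on C7. In the trimethylsiloxy member, C7 carries a trimethylsiloxy group, attached through its oxygen; in the 4-pyridyl member, it carries a pyridine ring, attached through the ring carbon opposite the nitrogen. The rest of the drawing is identical. Each reactant is a six-membered ring, read round as O1, C9, C8, C7, C2, C6. C9 is the ester carbonyl carbon, bonded to the ring oxygen O1. C8 and C6 are ring methylenes. C2 and C7 share the ring double bond, and C2 also bears a methoxy group.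

Two ring bonds break: C8-C9 and C6-O1. No new bond forms between atoms that were unconnected. C7-C2 drops to a single bond, C8-C7 rises to a double bond, C2-C6 rises to a double bond, and O1-C9 rises to a double bond. The varied group sits on C7, an atom that keeps all its neighbours and stands right next to C8, one end of a breaking bond. Two products come out: carbon dioxide, built from C9, its carbonyl oxygen and O1, and an open-chain diene with methylene ends C6 and C8, the methoxy group on C2 and the varied group on C7.

A barrier means, for both members, the height above the reactant at its lowest located minimum; the energies at both levels rest on the geometries optimised at B3LYP-D3(BJ)/def2-SVP; a gap is called only where it is larger than 1.0 kcal/mol; the kind of energy and the medium stay the same throughout: electronic energy, in the gas phase.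

At B3LYP/def2-SVP the barrier is 32.3 kcal/mol for the trimethylsiloxy member and 39.3 kcal/mol for the 4-pyridyl member, a gap of 7.0 kcal/mol with the trimethylsiloxy member as the lower.

At B3LYP-D3(BJ)/def2-SVP the calculation gives 30.8 kcal/mol for the trimethylsiloxy member and 38.0 kcal/mol for the 4-pyridyl member: the two lie 7.2 kcal/mol apart, and the trimethylsiloxy member has the lower barrier.

With the change of level the trimethylsiloxy member's barrier moves by -1.5 kcal/mol and the 4-pyridyl member's by -1.3 kcal/mol; with its sign, as the 4-pyridyl member's barrier less the trimethylsiloxy member's, the gap reads +7.0 kcal/mol and then +7.2 kcal/mol: a move of 0.2 kcal/mol.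

For the 387 pairs counted in this class, which 306 reactions make up, barriers move by 0.9 kcal/mol in the median, gaps by 0.4 kcal/mol, each taken without its sign; in eight of ten pairs the gap moves by 1.0 kcal/mol at most; of the 253 pairs whose gap is called at B3LYP/def2-SVP, the order at B3LYP-D3(BJ)/def2-SVP is the same in 236, the reverse in none and too close to call in 17; this pair is one of those counted.

Should a further pair of this class come up, the estimate of the gap at B3LYP-D3(BJ)/def2-SVP is the gap at B3LYP/def2-SVP, to within 1.0 kcal/mol in eight cases of ten; a barrier by itself moves by 0.9 kcal/mol in the median, at least twice as far as a gap (0.4 kcal/mol); what is counted is what the change of level does to a pair's gap, not the error of either level.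

With 0.2 kcal/mol, the move of this pair's gap lies within the allowance of 1.0 kcal/mol; the pair's order holds: the trimethylsiloxy member has the lower barrier at B3LYP/def2-SVP and at B3LYP-D3(BJ)/def2-SVP.

How often such an estimate holds was counted on some computed cases of the class; for further cases it may hold less often.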